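Let us start with what stands on the board: `CO[C:3](=[CH2:2])[O:4][CH2:7][C:5](C(F)(F)C(F)(F)F)=[CH2:1]`. At one end of the chain we have C3, which carries a methoxy group, the oxygen O4 and a double bond out to the methylene end C2. O4 is joined to C7, a plain methylene, and C7 is joined to C5. C5 carries the pentafluoroethyl group and a double bond out to the methylene end C1. The two substituents therefore sit on C3 and C5, the inner atoms of the two three-atom units, and the methylene ends C1 and C2 carry only hydrogens.

Now we ask what has to happen to reach `[CH2:7]=[C:5]([CH2:1][CH2:2][C:3](=[O:4])OC)C(F)(F)C(F)(F)F`. Reading the two sides against each other, C2-C1 forms and O4-C7 breaks. C3-O4 rises to a double bond and C7-C5 rises to a double bond, while C2-C3 and C5-C1 drop to single bonds. So one bond forms and one breaks. C3 ends up in an ester group, and the pentafluoroethyl group stays on C5.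

Where is the fork? Both paths make and break exactly these bonds, from the same starting molecule to the same product, and in both the reacting atoms form a ring of six atoms at the transition state. They differ in the shape of that ring: boat on one path, chair on the other.

What would one say from the structures alone? The forecaster reasoned that both substituents sat on internal positions, where chair and boat should differ less than with substituted termini. It thought that this would reduce the normal chair preference and would leave it in place. One would expect the chair to keep the partial bonds staggered. The boat should eclipse the forming and breaking bonds and should bring the methoxy group and the pentafluoroethyl group into closer contact. The forecaster expected that the chair path would have the lower barrier, and that this eclipsing and contact in the boat would fix the size of the gap.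

Before we write any energy on the board, we fix our convention: barriers are counted from the reactant at its lowest located minimum; unless something else is named they are given in electronic energy, in the gas phase, at ωB97M-V/def2-TZVP//B3LYP-D3(BJ)/def2-SVP. On the order of the two paths, the blind forecast that the chair path would have the lower barrier holds: the barrier in electronic energy above the reactant at its lowest located minimum at ωB97M-V/def2-TZVP//B3LYP-D3(BJ)/def2-SVP in the gas phase on the boat path, 26.0 kcal/mol, is higher than that on the chair path, 22.8 kcal/mol. The blind forecast of 4.0 kcal/mol for the gap by which the chair path would lie below the other, both barriers taken in electronic energy above the reactant at its lowest located minimum at ωB97M-V/def2-TZVP//B3LYP-D3(BJ)/def2-SVP in the gas phase, came out 0.8 kcal/mol too large, which counts as a hit.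

Written as one difference, the barrier in electronic energy above the reactant at its lowest located minimum at ωB97M-V/def2-TZVP//B3LYP-D3(BJ)/def2-SVP in the gas phase of the chair path lies 3.2 kcal/mol below that of the boat path. The chair path is favoured over the boat path, of the paths computed.

What about the far end of each path? The reaction energy in electronic energy between the separate, relaxed molecules of the two sides at ωB97M-V/def2-TZVP//B3LYP-D3(BJ)/def2-SVP in the gas phase on the boat path, -36.5 kcal/mol, and that on the chair path, -36.5 kcal/mol, are about the same.

Next we go to the saddle points themselves, and for bonds and atoms we need one more convention: the bond orders are of Wiberg's kind, in the IAO basis and the charges are IAO charges, at B3LYP-D3(BJ)/def2-SVP. The transition state is early in both paths. Placing the two saddle points next to each other, the two paths are about the same in the mean share of their change in bond order that the two forming and breaking bonds have made, the charge on O4, the charge on C7, the charge on C1 and the synchronicity, all at the transition state.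

We spend our remaining time on what differs. We look now at C2, the methylene end that meets C1. The charge on C2 at the chair transition state, -0.35 e, is more positive than that at the boat transition state, -0.39 e. Taking the boat path with its breaking and forming bonds, at the boat transition state, O4-C7 and C2-C1 are about equally far along.

Finally we read the two barriers once more, now with the method that supplied the geometries, where the barrier in electronic energy above the reactant at its lowest located minimum at B3LYP-D3(BJ)/def2-SVP in the gas phase on the chair path, 19.8 kcal/mol, is lower than that on the boat path, 21.4 kcal/mol.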